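Start with what you can read off the drawing, `[CH:1]#[N+:8][CH2-:4].CN(C)C(=O)[C:2](C)=[CH2:9]>>CN(C)C(=O)[C@@:2]1(C)[CH2:4][N:8]=[CH:1][CH2:9]1`: one hydrogen on C1, two hydrogens on C4, two hydrogens on C9, and on C2 a methyl group and a dimethylamide group. As drawn, from left to right, this step is a 1,3-dipolar cycloaddition of a nitrile ylide to an alkene. What sits at the ends of each partner? In the ylide, C1 has a triple bond to N8, which carries the formal positive charge, and N8 is joined to C4, which carries the formal negative charge. C1 and C4 are the two ends of a three-atom chain. In the alkene, C9 is a methylene end, double-bonded to C2. Which bonds change? Two bonds form: C1-C9 and C4-C2. The double bond C9-C2 drops to a single bond, and the triple bond of the ylide is a double bond in the product. What is new in that product? A five-membered ring, with no formal charge left: C1 now bears a double bond to N8 and a bond to C9, and C2 bears four carbon neighbours, as a stereocentre drawn in one configuration. On geometries from B3LYP-D3(BJ)/def2-SVP throughout: electronic energies in the gas phase, with barriers from the separated molecules. This step's barrier is 3.6 kcal/mol at B3LYP-D3(BJ)/def2-SVP and 5.8 kcal/mol at B3LYP-D3(BJ)/def2-TZVP: it moves by +2.2 kcal/mol. Of its class 105 steps are computed alike: for them that move has a median of +1.8 kcal/mol, and eight of ten lie between +1.4 kcal/mol and +2.2 kcal/mol: this step lies at the upper edge of that span. For a next step computed alike expect the barrier at B3LYP-D3(BJ)/def2-TZVP within 0.4 kcal/mol of its barrier at B3LYP-D3(BJ)/def2-SVP plus the class's median: in the class itself that held for eight of ten or more of the steps. Left as it stands, this step's 3.6 kcal/mol at B3LYP-D3(BJ)/def2-SVP lies 2.2 kcal/mol from its barrier at B3LYP-D3(BJ)/def2-TZVP; with the median added the sum reads 5.4 kcal/mol and misses by 0.4 kcal/mol: within the allowance. The 105 steps counted include this step.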